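Drawing first: in `C1NC12C[O:1][CH2:5]2>>C1N[C@@]12C[O+:1]=[C-:5]2.[H][H]` the reacting carbon C5 is a ring methylene bearing H5a and H5b, bonded on one side to O1 and on the other to a spiro carbon. In this step, as in every member of its class, a hydrogen-hydrogen bond forms, two carbon-hydrogen bonds break and a carbon-oxygen single bond becomes a double bond; the members are steps that start from one molecule, all from two public data sets and recomputed here. Of a structure only the changing bonds, and which of them have an atom in common, decide on membership; 8 non-hydrogen atoms is the largest member's size. The reactant is a spiro bicycle of six non-hydrogen atoms. Its four-membered ring holds O1, C5, the spiro carbon and a second methylene, and its three-membered ring holds the spiro carbon, a nitrogen bearing one hydrogen and a third methylene. O1 is an ether oxygen, with C5 and the second methylene as its neighbours. The spiro carbon carries no hydrogen, and the nitrogen stands on it, two bonds away from C5. Both hydrogens that leave come from C5: C5-H5a and C5-H5b break, and H5a-H5b forms, giving the hydrogen molecule. C5-O1 rises to a double bond. New in the ring product: C5 bears no hydrogen and a formal negative charge, and O1 bears a formal positive charge. At the saddle point C5, H5a and H5b form a three-membered ring, with O1 outside it. Both barriers count from the minimum at the reactant end of the path, at B3LYP-D3(BJ)/def2-SVP in the gas phase, with geometries and harmonic frequencies of that level; in this class one molecule passes through the saddle point. The zero-point energy is the vibrational energy left at absolute zero; the saddle point's share less the starting point's is added to the electronic barrier. This step's barrier: 85.2 kcal/mol in electronic energy, 78.8 kcal/mol with zero-point energy; the correction is -6.4 kcal/mol. In the 64 steps counted for this class the median correction is -6.6 kcal/mol, four in five from -7.0 kcal/mol to -6.3 kcal/mol; this step's correction lies inside that range. For a further step of the class: its electronic barrier less 6.6 kcal/mol, margin 0.4 kcal/mol: enough in at least four of five counted steps. Here: 85.2 kcal/mol less 6.6 kcal/mol leaves 78.6 kcal/mol, against 78.8 kcal/mol computed: 0.2 kcal/mol apart, inside the margin.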